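`CC(=O)[N-:7][N+:9](C)=[CH2:5].CNC(=O)[CH:8]=[CH2:2]`

C5-C8 and N7-C2 are the bonds that have to be made in `CC(=O)[N-:7][N+:9](C)=[CH2:5].CNC(=O)[CH:8]=[CH2:2]>>CNC(=O)[C@@H:8]1[CH2:5][N:9](C)[N:7](C(C)=O)[CH2:2]1`. C5-N9 drops to a single bond, and C8-C2 drops to a single bond. The step drawn here, read from left to right, is a 1,3-dipolar cycloaddition of an azomethine imine to an alkene. On the left stands the azomethine imine `[CH2:5]=[N+:9](C)[N-:7]C(C)=O`, whose reacting chain runs from C5 through N9 to N7. C5 is a methylene end, joined to N9 by a double bond. As drawn, N9 carries the positive formal charge and a methyl group, while N7 carries the negative formal charge and an acetyl group. Beside it stands the alkene `[CH2:2]=[CH:8]C(=O)NC`, a neutral molecule. Its C8 holds one hydrogen and the methylcarbamoyl group, and its C2 is a methylene end. On the right stands a single neutral molecule, `CNC(=O)[C@@H:8]1[CH2:5][N:9](C)[N:7](C(C)=O)[CH2:2]1`, built on a five-membered ring with two neighbouring nitrogens. In this product C5 is a methylene group lying between C8 and N9, and C2 is a methylene group lying between C8 and N7. N7 is bonded to N9, C2 and the acetyl carbon, with no formal charge. C8 is drawn as a stereocentre, bonded to C5, C2, the methylcarbamoyl group and its hydrogen. All energies are electronic energies in the gas phase; one set of geometries, optimised at B3LYP-D3(BJ)/def2-SVP, serves both levels; by reaction energy is meant the difference between the separate, relaxed molecules of the two sides. From M06-2X/def2-TZVP to ωB97M-V/def2-TZVP this step's reaction energy goes from -46.3 kcal/mol to -48.7 kcal/mol, a shift of -2.4 kcal/mol. Among the 238 steps counted for this class, the same change of level shifts the reaction energy by -2.9 kcal/mol in the median, by -3.4 kcal/mol to -2.3 kcal/mol in eight of ten; among those counted, this step lies inside that span. For a further step in this class, take 2.9 kcal/mol off its reaction energy at M06-2X/def2-TZVP to estimate the one at ωB97M-V/def2-TZVP; 0.6 kcal/mol is the margin, as far as that span reaches from the median; it is the shift's spread that the margin measures: how near either level comes to the true value is another matter. Applied to this step, the rule turns -46.3 kcal/mol into -49.2 kcal/mol (less 2.9 kcal/mol), against -48.7 kcal/mol at ωB97M-V/def2-TZVP; the difference, 0.5 kcal/mol, is inside the margin.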